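Start with what is drawn: `CC(C)O[C:2](=[O:10])[CH:1]=[C:3]=[O:6].FC(F)(F)[CH:5]=[O:4]>>CC(C)O[C:2]1=[CH:1][C:3](=[O:6])[O:4][C@@H:5](C(F)(F)F)[O:10]1`. On the left, C3 is the central carbon of the ketene and carries O6. Its neighbour C1 carries the ester group, so C2, the ester carbon, sits one atom away from C3. C2 holds the carbonyl oxygen O10 and the isopropoxy group. In the aldehyde, C5 carries the trifluoromethyl group and is double-bonded to O4. As drawn, from left to right, this step is a [4+2] cycloaddition of an alpha-oxoketene with a carbonyl compound to a 1,3-dioxin-4-one.

Two bonds form, O10-C5 and C3-O4. C2-C1 rises to a double bond, while O10-C2, C1-C3 and C5-O4 each drop to a single bond. The ring of the drawn product has six atoms.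

The forecaster reasoned that C3 would be a strongly electrophilic site and that O4 would attack it with a lone pair. It expected C3-O4 to form ahead of O10-C5. O10-C5 would run the other way, with the ester oxygen donating into C5. The forecaster thought that the trifluoromethyl group would make C5 unusually electrophilic and O4 less basic. The forecaster concluded that both bonds should form in a single stage, with no zwitterion-like plateau. It pictured the saddle point near the middle of the path. The forecaster also argued that trading cumulated pi bonds for sigma bonds should keep the barrier above the complex modest.

Now for the path. What follows is electronic energy at B3LYP-D3(BJ)/def2-SVP in the gas phase wherever nothing else is named, with each barrier counted from the complex of the two partners. Bond orders are Wiberg bond orders in the IAO basis.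

The atoms to watch are O10 with C5 and C3 with O4, and at 50% of the stretch of the path in which the bonds change the electronic energy at B3LYP-D3(BJ)/def2-SVP in the gas phase is 6.1 kcal/mol above the complex of the two partners, with O10-C5 at 1.94 Å (bond order 0.32), C3-O4 at 2.04 Å (0.23). Where does the transition state lie? The transition state comes at 52% of the stretch of the path in which the bonds change. As for its position, the blind forecast that the transition state would be central does not hold: judged by how far the bond changes have come at the transition state, 30% on average (under 40% early, over 60% late), the transition state is early; the per cent of the stretch says where it lies on the way, which is another measure.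

How high is the barrier? The calculation gives a barrier in electronic energy above the complex of the two partners at ωB97M-V/def2-TZVP//B3LYP-D3(BJ)/def2-SVP in the gas phase that comes to 9.6 kcal/mol. Beside it stands a barrier in electronic energy above the complex of the two partners at B3LYP-D3(BJ)/def2-SVP in the gas phase that comes to 6.1 kcal/mol. The blind forecast of 12.0 kcal/mol for the barrier in electronic energy above the complex of the two partners at B3LYP-D3(BJ)/def2-SVP in the gas phase lies 5.9 kcal/mol over the calculated value.

Which of the two, O10-C5 or C3-O4, changes first? O10-C5 is half changed at 64% of the stretch of the path in which the bonds change, and C3-O4 is half changed at 70% of that stretch. The blind forecast that C3-O4 would change before O10-C5 along the path has the numbers leaning against it: they put O10-C5 ahead, though not by enough on every measure for a firm call. On the shape of the path, the forecast that the path would run in one stage holds: the path runs in one stage.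

Back at the same atoms O10, C5, C3 and O4, at 99% of the stretch of the path in which the bonds change the electronic energy at B3LYP-D3(BJ)/def2-SVP in the gas phase is 11.1 kcal/mol below the complex of the two partners, with O10-C5 at 1.46 Å (bond order 0.87), C3-O4 at 1.46 Å (0.85). The point at 99% of that stretch is not the path's end: its energy stands 4.1 kcal/mol above the minimum at the product end of the path. The step shows a -15.2 kcal/mol reaction energy in electronic energy between the minima at the two ends of the path at B3LYP-D3(BJ)/def2-SVP in the gas phase.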